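I start with what is drawn. The reactant is `C[C:2](=O)[O:4]N[N:9]=[O:7]`. C2 is a carbonyl carbon. It bears a methyl group, its own carbonyl oxygen and the ester oxygen O4. O4 is joined to a nitrogen that carries a hydrogen. That nitrogen is joined to N9, and N9 is doubly bonded to the terminal oxygen O7. The product is `C[C:2](=O)[O:7][n:9]1[nH][o:4]1`. There the acetyl group hangs on O7, and O4 sits in a three-membered ring with N9 and the nitrogen that carries the hydrogen.

I list the changes. C2-O7 forms. O4-N9 forms. C2-O4 breaks. N9-O7 drops to a single bond. The reacting atoms C2, O4, N9 and O7 form a ring of four atoms at the transition state. I commit to that map and move on.

What would one expect from the structures alone? The forecaster reasoned that O7 would add to the carbonyl carbon and build a carbon with both oxygens attached. It reasoned that C2-O4 would give way only once C2-O7 was there, so it expected C2-O7 to change before C2-O4. The forecaster thought the ring closure would trail the acyl shift, so the path should run in two stages. The forecaster judged that the small ring and the sacrificed double bond would put the product above the reactant, so the transition state should be late. The forecaster concluded that the barrier would have to pay for a bridged acyl migration plus the ring closure, and it guessed a value on those grounds.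

Now I walk the path. I need conventions: the level is B3LYP-D3(BJ)/def2-SVP in the gas phase and the energies are given in electronic energy, unless something else is named; a barrier is counted from the minimum at the reactant end of the path. Also, the bond orders are of Wiberg's kind, in the IAO basis.

I want the top of the climb. The calculation gives a barrier in electronic energy above the minimum at the reactant end of the path at B3LYP-D3(BJ)/def2-SVP in the gas phase that comes to 80.5 kcal/mol. Beside it stands a barrier in electronic energy above the minimum at the reactant end of the path at ωB97M-V/def2-TZVP//B3LYP-D3(BJ)/def2-SVP in the gas phase that comes to 78.5 kcal/mol. On the height: the blind forecast of 40.0 kcal/mol for the barrier in electronic energy above the minimum at the reactant end of the path at B3LYP-D3(BJ)/def2-SVP in the gas phase lies 40.5 kcal/mol under the calculated value.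

Where on the path is that top? The transition state lies at 36% of the stretch of the path in which the bonds change. The blind forecast that the transition state would be late does not hold: judged by how far the bond changes have come, the transition state is central.

Next I look at the two bonds on C2 at that place. There, C2-O4 is further along than C2-O7 at the transition state. Now the sequence along the whole path. The blind forecast that C2-O7 would change before C2-O4 along the path has the numbers leaning against it: the bond orders put C2-O4 ahead, though the lead is not wide enough on every measure for a firm call.

I move past the top to the middle of the stretch. What I look at is the pair of oxygens on C2, and O4 beside N9. In the calculation, at 50% of the stretch of the path in which the bonds change the electronic energy at B3LYP-D3(BJ)/def2-SVP in the gas phase is 70.9 kcal/mol above the minimum at the reactant end of the path, with C2-O7 at 1.55 Å (bond order 0.74), O4-N9 at 1.55 Å (0.86), C2-O4 at 2.17 Å (0.12).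

Is there a separate phase for the ring closure? As for the shape of the path, the blind forecast that the path would run in two stages does not hold: along the path the bonds change in one stage.

What remains is the product end. I check the same three distances and the energy where the changes stop. In the optimised path, at 100% of the stretch of the path in which the bonds change the electronic energy at B3LYP-D3(BJ)/def2-SVP in the gas phase is 59.5 kcal/mol above the minimum at the reactant end of the path, with C2-O7 at 1.40 Å (bond order 0.95), O4-N9 at 1.42 Å (0.97), C2-O4 at 2.59 Å (0.02).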